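On seeing `C=CC(=O)CC(C)C` and its two fragments, `C=C(C)C` and `C=CC=O`, the forecaster reasoned that the whole event would be confined to four atoms. In the labelled reaction `C=C[C:7](=O)[CH2:2][CH:8](C)C>>C[C:8](C)=[CH2:2].C=C[CH:7]=O` these are H8, C8, C2 and C7. H8 leaves the tertiary carbon C8 and ends on the carbonyl carbon C7, and the link between C7 and the methylene carbon C2 is given up.

What would such a ring of reacting atoms cost? The forecaster argued that a hydrogen shift across four centres coupled to the cleavage of a carbon-carbon bond should be an awkward arrangement. It reasoned that the climb would therefore be very steep. The forecaster thought that the tertiary position of C8 would ease the loss of H8 somewhat, and that the two methyl groups would support the emerging alkene.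

Where on the path would the summit lie? The forecaster reasoned that two sigma bonds would be exchanged for one pi bond and one new bond to hydrogen. It expected the products to lie above the reactant, so the saddle point should carry product character and come late.

What lengths would go with that? The forecaster assumed that the carbon-carbon bond would have to be greatly stretched for the hydrogen to reach C7. It pictured H8 roughly midway between its two carbons, and it thought that H8 would still be somewhat closer to C8.

Now the optimised structures. The geometry comes up before any energy. In the starting ketone the calculation finds a C8-H8 distance of 1.11 Å at the reactant end of the path, and the saddle point shows a C8-H8 distance of 1.73 Å at the transition state. The forecast of 1.45 Å for C8-H8 was 0.28 Å too short.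

The next question is the carbon-carbon bond. The reactant minimum has a C2-C7 distance of 1.52 Å at the reactant end of the path, and at the top of the path there is a C2-C7 distance of 1.71 Å at the transition state. On this distance, the forecast of 2.15 Å for C2-C7 was 0.44 Å too long.

What of the new bond to hydrogen? The optimised saddle point has a C7-H8 distance of 1.23 Å, set against a C7-H8 distance of 1.12 Å at the product end of the path. At the saddle point H8 is thus past midway and closer to C7, so the guess that it would still be closer to C8 does not hold.

How far has each bond come? A convention is needed here: by bond order is meant the Wiberg bond order in the IAO basis, by charge the IAO charge, at B3LYP-D3(BJ)/def2-SVP. On that scale, C8-H8 stands at 80% of its change in bond order at the transition state, and C7-H8 stands at 71% of its change in bond order. For the third bond, C2-C7 stands at 31% of its change in bond order. As to the sequence, along the path C2-C7 lags behind C8-H8. The motion across the summit belongs to a single imaginary frequency of 875i cm-1, and of the stretching of the three forming and breaking bonds in the imaginary mode, C8-H8 makes up 72%. Over all of them, the three forming and breaking bonds have made 60% of their change in bond order on average at the transition state. Regarding the place of the summit, the blind forecast that the transition state would be late holds: the saddle point is late.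

How high is the climb? For the energies, barriers are counted from the minimum at the reactant end of the path; unless something else is named they are given in electronic energy, in the gas phase, at ωB97M-V/def2-TZVP//B3LYP-D3(BJ)/def2-SVP. The two ends of the path are separated by a 24.2 kcal/mol reaction energy in electronic energy between the minima at the two ends of the path at ωB97M-V/def2-TZVP//B3LYP-D3(BJ)/def2-SVP in the gas phase. With the geometry level itself the computation yields a barrier in electronic energy above the minimum at the reactant end of the path at B3LYP-D3(BJ)/def2-SVP in the gas phase that comes to 73.2 kcal/mol. A second functional returns a barrier in electronic energy above the minimum at the reactant end of the path at M06-2X/def2-TZVP//B3LYP-D3(BJ)/def2-SVP in the gas phase that comes to 74.5 kcal/mol. The third evaluation delivers a barrier in electronic energy above the minimum at the reactant end of the path at ωB97M-V/def2-TZVP//B3LYP-D3(BJ)/def2-SVP in the gas phase that comes to 75.1 kcal/mol. The blind forecast of 78.0 kcal/mol for the barrier in electronic energy above the minimum at the reactant end of the path at ωB97M-V/def2-TZVP//B3LYP-D3(BJ)/def2-SVP in the gas phase was 2.9 kcal/mol too high.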